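`O=C1CCC[CH:2]=[C:5]1Cl.C[C:4](=[O:9])[O:3][OH:8]>>O=C1CCC[C@H:2]2[C@:5]1(Cl)[O:8]2.C[C:4]([OH:9])=[O:3]`

`O=C1CCC[CH:2]=[C:5]1Cl.FC(F)(F)[C:4](=[O:9])[O:3][OH:8]>>O=C1CCC[C@@H:2]2[C@@:5]1(Cl)[O:8]2.FC(F)(F)[C:4]([OH:9])=[O:3]`

As drawn, from left to right, either reaction is an epoxidation of an alkene by a peracid (the Prilezhaev reaction).

One group is swapped between the two drawings: the methyl member has a methyl group on C4 of the peracid, and the trifluoromethyl member has a trifluoromethyl group there. That makes the oxidant peracetic acid in the methyl member and trifluoroperacetic acid in the trifluoromethyl member. The other reactant is common to both members: a cyclohexenone, a ring of six carbon atoms with a ketone and a chlorine substituent on the alkene. In it C2 and C5 share the double bond, C5 bears the chlorine and stands next to the ketone carbon, and C2 bears one hydrogen. In each peracid C4 has a double bond to O9 and a single bond to O3, O3 is joined to O8, and O8 holds H8.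

Both members make and break the same bonds, three forming and two breaking. O8 is the oxygen handed over to the alkene: C2-O8 and C5-O8 form, while O8-O3 and O8-H8 break. H8 ends up on O9, where H8-O9 forms. C2-C5 drops to a single bond. O3-C4 rises to a double bond, and C4-O9 drops to a single bond. The changed group sits on C4, an atom that forms and breaks no bond as drawn. C4 is bonded to O3 and O9, and each of those two oxygens does gain or lose a bond.

The products are an epoxide, its ring closed by C2, C5 and O8 on the six-carbon ring, with the chlorine still on C5 and the ketone intact, and a carboxylic acid: acetic acid in the methyl member, trifluoroacetic acid in the trifluoromethyl member.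

The level B3LYP-D3(BJ)/def2-SVP and the gas phase apply to every barrier here; at 1.0 kcal/mol or less a gap counts as too close to call; either member's barrier starts from the separated molecules; each structure is optimised at B3LYP-D3(BJ)/def2-SVP, and the harmonic frequencies are computed on it at the same level; the free energies are for 298.15 K, each molecule taken as an ideal gas at 1 atm; from two separated molecules a barrier in free energy also counts the free motion that is lost when the two move as one at the saddle point, which the electronic energy leaves out. The barriers in electronic energy are 14.5 kcal/mol for the methyl member and 8.1 kcal/mol for the trifluoromethyl member; the trifluoromethyl member's is the lower by 6.4 kcal/mol. For the methyl member the barrier in free energy is 25.8 kcal/mol, for the trifluoromethyl member it is 19.1 kcal/mol: the trifluoromethyl member has the lower barrier, by 6.7 kcal/mol. The methyl member's barrier moves by +11.3 kcal/mol from electronic energy to free energy, the trifluoromethyl member's by +11.0 kcal/mol; the gap, the trifluoromethyl member's barrier less the methyl member's, goes from -6.4 kcal/mol to -6.7 kcal/mol: a move of 0.3 kcal/mol. With 551 pairs of 404 reactions of this class counted, a gap moves by 0.3 kcal/mol in the median where a barrier moves by 10.9 kcal/mol (sizes alone), and by 0.8 kcal/mol or less in eight pairs of ten; the order that is called in electronic energy, in 390 pairs, stands in free energy in 361, is turned round in none and is too close to call in 29; the count takes in this pair too. Turning to a further pair of the class, the estimate of the gap in free energy is the gap in electronic energy, to within 0.8 kcal/mol in eight cases of ten; the barriers themselves move at least twice as far: 10.9 kcal/mol in the median against 0.3 kcal/mol; what is counted is what the change of the kind of energy does to a pair's gap, not the error of the harmonic treatment. Here the gap moves by 0.3 kcal/mol, which is within the allowance of 0.8 kcal/mol; the order of the two holds, with the trifluoromethyl member the lower in electronic energy as in free energy.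

How often such an estimate holds was counted on some computed cases of the class; for further cases it may hold less often.

B3LYP-D3(BJ)/def2-SVP puts the electronic barriers too low. On the same geometries ωB97M-V/def2-TZVP gives electronic barriers of 27.9 kcal/mol for the methyl member and 21.0 kcal/mol for the trifluoromethyl member, though it may overshoot there.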